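Bonds to make and break in `COC(=O)[C:5](C#N)=[N+:1]=[N-:6].C/[N:9]=[CH:7]/CC(F)F>>COC(=O)[C@@:5]1(C#N)[N:1]=[N:6][N:9](C)[C@@H:7]1CC(F)F`: C5-C7 forms, N6-N9 forms, C5-N1 drops to a single bond, and C7-N9 drops to a single bond. As drawn, from left to right, this step is a 1,3-dipolar cycloaddition of a diazo compound to an imine. No bond is lost outright. N1-N6 is drawn as a double bond on both sides of the arrow, and the drawings alone show no change there.

Now the two molecules, one at a time. The diazo compound is `COC(=O)[C:5](C#N)=[N+:1]=[N-:6]`. Its C5 carries a methyl ester group and a cyano group and has no hydrogen. C5 is drawn double-bonded to N1, and N1 is drawn double-bonded to N6. N1, the middle nitrogen, has the formal plus charge; N6, the terminal nitrogen, has the formal minus charge. The imine is `C/[N:9]=[CH:7]/CC(F)F`. Its N9 carries a methyl group. Its C7 carries one hydrogen and a short chain: a methylene, then a carbon with two fluorines and one hydrogen.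

Reading the labels across the arrow, the diazo carbon C5 pairs with the imine carbon C7, and the terminal nitrogen N6 pairs with the imine nitrogen N9. N1 gets no new partner.

The product is `COC(=O)[C@@:5]1(C#N)[N:1]=[N:6][N:9](C)[C@@H:7]1CC(F)F`, a triazoline. New in it is a five-membered ring running C5, N1, N6, N9, C7, and the formal charges are gone. C5 now bears the ester, the cyano group, N1 and C7. C7 bears its hydrogen, the chain, N9 and C5. N9 bears its methyl group, N6 and C7. C5 and C7 are both stereocentres, drawn with a defined configuration.

Both barriers are electronic energies in the gas phase, counted from the separated molecules, on geometries from B3LYP-D3(BJ)/def2-SVP. 20.5 kcal/mol at B3LYP-D3(BJ)/def2-SVP, 24.8 kcal/mol at B3LYP-D3(BJ)/def2-TZVP: this step's barrier moves by +4.3 kcal/mol between the two. Eight of ten of the 54 steps of its class computed alike show a move between +2.3 kcal/mol and +4.9 kcal/mol, with a median of +3.3 kcal/mol: this step lies inside that span. Add the class's median to a barrier at B3LYP-D3(BJ)/def2-SVP: in eight of ten or more of these steps the sum lay within 1.6 kcal/mol of the barrier at B3LYP-D3(BJ)/def2-TZVP; on a next step of the class allow for as much. On this step itself 20.5 kcal/mol with the median added gives 23.8 kcal/mol, 1.0 kcal/mol from the 24.8 kcal/mol at B3LYP-D3(BJ)/def2-TZVP: within that allowance; with nothing added the two barriers lie 4.3 kcal/mol apart; this step is itself among the 54 steps counted.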